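The bonds to be made and broken carry their atom labels in the drawn step: `C/[N:9]=[C:7](\C)[O:2][c:5]1cccc(C(F)F)c1>>C[N:9]([C:7](C)=[O:2])[c:5]1cccc(C(F)F)c1`. The step drawn here, read from left to right, is a Chapman rearrangement.

C5-N9 is the bond to be made and C5-O2 the bond to be broken, so the ring carbon C5 exchanges an oxygen partner for a nitrogen partner. The two other changes lie between the three atoms O2, C7 and N9, which form the chain linking the ends of those two bonds. O2-C7 rises to a double bond, and C7-N9 drops to a single bond.

The reactant is an aryl imidate with no formal charge. C7 carries three substituents: a methyl group, O2 by a single bond and N9 by a double bond. N9 bears one methyl group and has C7 as its only other partner. O2 has two single bonds, one to C7 and one to C5, and this oxygen is the link between the chain and the ring. The ring is a six-membered benzene ring. Besides O2 it bears one substituent, a difluoromethyl group, which stands meta to C5. Both ring carbons next to C5 carry hydrogen. The drawn step has one molecule on the left and one on the right, made of the same atoms, and no second reactant enters.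

The product is an uncharged amide, and what is new in it is the C5-N9 bond. N9 now bears three carbons: its methyl group, C7 and the ring carbon C5. C7 now bears its methyl group, N9 and a doubly bonded O2, which has no link to the ring.

In this class one molecule passes through the saddle point; level, geometries and harmonic frequencies: B3LYP-D3(BJ)/def2-SVP; an ideal gas, 298.15 K, 1 atm; barriers count from the reactant at its lowest located minimum. From electronic to Gibbs free energy a barrier adds three changes: zero-point energy, thermal enthalpy, and entropy times minus the temperature. This reaction's barrier: 39.4 kcal/mol in electronic energy, 37.8 kcal/mol in free energy; the correction is -1.6 kcal/mol. 127 reactions of the class are counted: their median correction is -1.0 kcal/mol, and four of five run from -1.7 kcal/mol to -0.5 kcal/mol; here it lies inside that range. Taking 1.0 kcal/mol off the electronic barrier of each of these reactions gave the one in free energy to within 0.7 kcal/mol in at least four cases in five: the margin to keep. For this reaction the median correction gives 38.4 kcal/mol, the computed barrier 37.8 kcal/mol: a gap of 0.6 kcal/mol, inside the margin.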